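`N/[N:3]=[CH:6]\N.C=[CH:2][NH:4]N`

The bonds to be made and broken all run between N3, C6, C2 and N4, the labelled atoms of this reaction: `N/[N:3]=[CH:6]\N.C=[CH:2][NH:4]N>>C=[CH:2][N:3](N)[C@@H:6](N)[NH:4]N`. The steps of one class all share one pattern of changing bonds between the same elements; in this step two carbon-nitrogen bonds form, a carbon-nitrogen bond breaks and a carbon-nitrogen double bond becomes a single bond; the members are steps that start from two molecules, taken from a public data set and computed anew. Membership goes by the changing bonds and by which of them share an atom, not by what else the molecules bear; the largest member has 10 non-hydrogen atoms. N4-C6 and C2-N3 are the two bonds to make, N4-C2 is the one to break, and C6-N3 drops to a single bond. One molecule, `N/[N:3]=[CH:6]\N`, is an open chain of four heavy atoms with its double bond between N3 and C6. N3 carries an amino group beyond that double bond, and C6 carries a second amino group and one hydrogen. The other molecule, `C=[CH:2][NH:4]N`, is a hydrazine with a vinyl group on one nitrogen. C2 is the inner carbon of that vinyl group, double-bonded to a terminal methylene and carrying one hydrogen, and N4 is the nitrogen that holds it, with one hydrogen and an amino group of its own. At the saddle point C2, N3, C6 and N4 make a ring of four atoms. The product, `C=[CH:2][N:3](N)[C@@H:6](N)[NH:4]N`, is one acyclic molecule. In it N3 bears the vinyl group, its amino group and C6. C6 is a new stereocentre with N3, N4, an amino group and one hydrogen, and N4 bears C6, one hydrogen and its amino group. In this class two molecules meet at the saddle point; level, geometries and harmonic frequencies: B3LYP-D3(BJ)/def2-SVP, gas phase; both barriers count from the separated molecules. The zero-point energy is the vibrational energy left at absolute zero; the saddle point's share less the starting point's is added to the electronic barrier. This step's barrier is 54.9 kcal/mol in electronic energy and 55.9 kcal/mol with zero-point energy: a correction of +1.0 kcal/mol. Counted over 102 of the class's steps, the correction has a median of +1.2 kcal/mol; the middle four fifths reach from +0.1 kcal/mol to +1.9 kcal/mol; the step told here lies inside that range. An estimate for a further step of the class: its electronic barrier and 1.2 kcal/mol on top, give or take 1.1 kcal/mol; at least four counted steps in five bear that out. On this step the rule predicts 56.1 kcal/mol, the calculation finds 55.9 kcal/mol, 0.2 kcal/mol away, inside the margin.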